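`C[c:9]1[n:11][n:6][cH:8][n:10][n:2]1.N#CC[CH:1]=[CH2:7]>>C[C@:9]12[N:11]=[N:6][C@H:8]([N:10]=[N:2]1)[CH2:7][C@@H:1]2CC#N`

`C[c:9]1[n:11][n:6][cH:8][n:10][n:2]1.[CH2:1]=[CH2:7]>>C[C@@:9]12[N:11]=[N:6][C@@H:8]([N:10]=[N:2]1)[CH2:7][CH2:1]2`

Taken from left to right as drawn, each of the two reactions is a Diels-Alder reaction of an azine with an alkene or allene.

Both members start from the same azine, a six-membered ring running C9, N11, N6, C8, N10, N2, in which C9 carries a methyl group and C8 a hydrogen atom. Its partner on the left-hand side is an alkene with the double bond C1-C7: ethene in the hydrogen member, and in the cyanomethyl member an alkene that bears a cyanomethyl group on C1. The right-hand side of each reaction is a single bicyclic molecule in which three bridges link C9 and C8: one through N11 and N6, one through N2 and N10, and one through C1 and C7. The right-hand side has two bonds that the left-hand side lacks: C9-C1 forms and C8-C7 forms. C1-C7 drops to a single bond. C9-N2, C9-N11, N10-C8 and N6-C8 each drop to a single bond, while N2-N10 and N11-N6 each rise to a double bond. No pair of atoms bonded on the left-hand side is parted on the right-hand side. The one group that changes stands on C1: a hydrogen atom in the hydrogen member, a cyanomethyl group in the cyanomethyl member. C1 is itself an atom whose bonds change: on the left-hand side it is an end of the double bond, on the right-hand side it is bonded to C9 and C7. The methylene carbon of the cyanomethyl group is attached directly to C1, and the cyano group stands on that methylene carbon, one atom away from C1.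

Reaction energies are ranked with their signs, the more negative being the lower, and not ranked at 1.0 kcal/mol or less apart; the four reaction energies are electronic energies, computed at B3LYP-D3(BJ)/def2-SVP; one definition serves both members: right-hand side less left-hand side, taken between the separate, relaxed molecules of the two sides; the same structures, those optimised in the gas phase, are used in both media.

In the gas phase the cyanomethyl member shows a reaction energy of -22.1 kcal/mol, the hydrogen member one of -24.9 kcal/mol, so that the hydrogen member lies 2.8 kcal/mol lower.

The cyanomethyl member has a reaction energy of -21.8 kcal/mol in a conductor-like polarizable continuum model of toluene, the hydrogen member one of -24.8 kcal/mol: the hydrogen member is lower in reaction energy by 3.0 kcal/mol.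

Subtracting the cyanomethyl member's reaction energy from the hydrogen member's gives the energy of a formal exchange: the hydrogen member's reaction forwards, the cyanomethyl member's backwards.

Putting the conductor-like model of toluene in place of the gas phase shifts the cyanomethyl member's reaction energy by +0.3 kcal/mol and the hydrogen member's by +0.1 kcal/mol; with its sign, the difference is -2.8 kcal/mol before and -3.0 kcal/mol after the change, 0.2 kcal/mol apart.

In this class, where 319 pairs of 277 reactions are counted, a pair's difference changes by a median of 0.4 kcal/mol, against 0.9 kcal/mol for a reaction energy alone, both as sizes; in eight pairs out of ten the change is 0.7 kcal/mol or less; a lower member is named in the gas phase in 233 pairs; in the conductor-like model of toluene that member stays lower in 217, gives way in none, and the call is too close in 16; this pair was itself counted for the class.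

In the case of one more pair from this class, the difference in the gas phase serves as the estimate in the conductor-like model of toluene, to within 0.7 kcal/mol eight times out of ten; the ranking is kept in 217 of 233 ranked pairs; one reaction energy alone shifts by 0.9 kcal/mol in the median, at least double the 0.4 kcal/mol of a difference; agreement between the two settings is counted; the accuracy of the continuum model is a separate matter.

In this pair the difference changes by 0.2 kcal/mol, within the rule's 0.7 kcal/mol; in the gas phase as in the conductor-like model of toluene, the lower reaction energy belongs to the hydrogen member.

How often such an estimate holds was counted on some computed cases of the class; for further cases it may hold less often.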